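`CO[c:7]1[cH:9][cH:5]o[cH:2]1.C[CH:3]=[O:4]>>CO[C:7]1=[CH:9][C@H:5]2O[C@@H:2]1[C@@H:3](C)[O:4]2`

`CO[c:7]1[cH:9][cH:5]o[cH:2]1.C1CC1[CH:3]=[O:4]>>CO[C:7]1=[CH:9][C@H:5]2O[C@@H:2]1[C@@H:3](C1CC1)[O:4]2`

Taken from left to right as drawn, the one reaction is a hetero-Diels-Alder reaction of a diene with a heterodienophile and so is the other.

The methyl member and the cyclopropyl member share the furan on the left-hand side, a five-membered ring of C2, C7, C9, C5 and one oxygen atom, with a methoxy group on C7. Beside it stands an aldehyde, with C3-O4 as its carbon-oxygen double bond. The right-hand side of each reaction is one bicyclic molecule with C2 and C5 as bridgeheads, linked by the furan oxygen, by C7 and C9, and by C3 and O4. Two bonds are new on that side, C2-C3 and C5-O4. No link between two atoms is gone on the right-hand side; C3-O4, C2-C7 and C9-C5 each drop to a single bond, and C7-C9 rises to a double bond. The one group that is changed is the substituent on C3: a methyl group in the methyl member, a cyclopropyl group in the cyclopropyl member. On the left-hand side it sits directly on C3, the aldehyde carbon; on the right-hand side it sits on the same atom, now bonded to C2 and O4 within the new ring. Through C3 it is one bond removed from O4 on both sides and from C2 on the right-hand side.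

What is compared throughout is the electronic reaction energy in the gas phase; one definition serves both members: right-hand side less left-hand side, taken between the separate, relaxed molecules of the two sides; which member has the lower, that is the more negative, reaction energy is said only for differences above 1.0 kcal/mol; at neither level is a structure relaxed again: reactants and products stand as optimised at B3LYP-D3(BJ)/def2-SVP.

At B3LYP-D3(BJ)/def2-SVP the reaction energy of the methyl member is 0.6 kcal/mol and that of the cyclopropyl member 2.7 kcal/mol, so that the methyl member lies 2.1 kcal/mol lower.

The methyl member has a reaction energy of 4.7 kcal/mol at B3LYP-D3(BJ)/def2-TZVP, the cyclopropyl member one of 7.5 kcal/mol: the methyl member is lower in reaction energy by 2.8 kcal/mol.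

The difference, the cyclopropyl member's reaction energy less the methyl member's, is itself a reaction energy: that of a formal exchange, the cyclopropyl member's reaction run forwards and the methyl member's run backwards.

As the level changes, the methyl member's reaction energy shifts by +4.1 kcal/mol, the cyclopropyl member's by +4.8 kcal/mol; the difference was +2.1 kcal/mol and becomes +2.8 kcal/mol: a change of 0.7 kcal/mol.

The count for this class covers 527 pairs built from 530 reactions: by size, reaction energies shift by 6.7 kcal/mol in the median and differences change by 0.4 kcal/mol; eight in ten differences change by no more than 1.0 kcal/mol; for the 381 pairs that can be ranked at B3LYP-D3(BJ)/def2-SVP, the ranking at B3LYP-D3(BJ)/def2-TZVP is the same in 360, reversed in 2 and too close to call in 19; that count includes this pair.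

For one more pair from the class, the difference at B3LYP-D3(BJ)/def2-SVP is kept as the estimate at B3LYP-D3(BJ)/def2-TZVP, with 1.0 kcal/mol either way covering eight cases out of ten; the lower member stays the lower in 360 of 381 pairs that can be ranked; single reaction energies are shifted at least twice as much, 6.7 kcal/mol against 0.4 kcal/mol in the median; the counts compare one setting with the other and give no verdict on either level.

Held against that rule, this pair's difference changes by 0.7 kcal/mol, within the rule's 1.0 kcal/mol; and the methyl member keeps the lower reaction energy from B3LYP-D3(BJ)/def2-SVP to B3LYP-D3(BJ)/def2-TZVP.

How often such an estimate holds was counted on some computed cases of the class; for further cases it may hold less often.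

On the same geometries the more reliable ωB97M-V/def2-TZVP gives reaction energies of -3.8 kcal/mol for the methyl member and -1.8 kcal/mol for the cyclopropyl member. In electronic energy the step for the methyl member is therefore downhill, not uphill.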